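Start with the bonds to be made and broken, atom label by atom label, on the drawing: `[N-:1]=[N+:2]=[O:4].C[Si](C)(C)CC[C:3]#[CH:9]>>C[Si](C)(C)CC[c:3]1[o:4][n:2][n:1][cH:9]1`. The step drawn here, read from left to right, is a 1,3-dipolar cycloaddition of nitrous oxide to an alkyne. O4-C3 and N1-C9 are the two bonds that have to form, and the drawing shows none that breaks outright. On the left stand two separate molecules. One, `[N-:1]=[N+:2]=[O:4]`, is an open chain of three atoms with N2 in the middle, N1 at one end and O4 at the other. N1 carries a formal negative charge, N2 a formal positive charge, and O4 none. The other, `[CH:9]#[C:3]CC[Si](C)(C)C`, is a terminal alkyne with C3-C9 as its triple bond. C9 carries a single hydrogen, and C3 carries a chain of two methylene groups that ends in a trimethylsilyl group. On the right stands one molecule, `C[Si](C)(C)CC[c:3]1[cH:9][n:1][n:2][o:4]1`, with a five-membered ring of one oxygen, two nitrogens and two carbons, and with no formal charge on any atom. O4-C3 joins the oxygen end of the three-atom chain to the carbon bearing the methylene chain, and N1-C9 joins the nitrogen end to the carbon bearing hydrogen. On the right, O4-N2, N2-N1 and C3-C9 are bonds of the ring, and the drawn double and triple bonds of the left are gone. The two reaction energies told here are taken between the separate, relaxed molecules of the two sides, as the product side's energy less the reactant side's; in this class two molecules become one; a single level serves throughout, B3LYP-D3(BJ)/def2-SVP in the gas phase, for geometries and harmonic frequencies too; 298.15 K, every species an ideal gas at 1 atm. This step's reaction energy: -48.1 kcal/mol in electronic energy, -32.4 kcal/mol in free energy; the correction is +15.7 kcal/mol. The entropy term alone comes to +13.2 kcal/mol: the product is one molecule where two moved and turned freely, and that motion is now vibration; the rest of the correction, +2.5 kcal/mol, is zero-point energy and thermal enthalpy. Leaving the class aside and counting all 22,021 computed steps in which two molecules become one, none larger than 28 non-hydrogen atoms, the middle one of the corrections is +18.1 kcal/mol; four in five stay between +16.1 kcal/mol and +19.7 kcal/mol; so a step of no known class is estimated by its electronic reaction energy plus 18.1 kcal/mol, with 2.0 kcal/mol as the margin. That count is mostly of cycloadditions, though, and a whole class of any kind can lie outside its margin, often at about 15 kcal/mol. The 56 steps counted for this class have their median correction at +15.6 kcal/mol, and four in five of the corrections lie between +14.5 kcal/mol and +16.6 kcal/mol; the step told here stands inside that range. On a further step of the class the estimate of the reaction energy in free energy is its electronic reaction energy plus 15.6 kcal/mol, give or take 1.1 kcal/mol, that range's farthest reach from its median; the two margins come from how far the corrections scatter; the error of the level itself is in neither. This step by the coarser rule: -30.0 kcal/mol, against -32.4 kcal/mol from the calculation, a gap of 2.4 kcal/mol, outside that rule's margin of 2.0 kcal/mol. By the class's rule the estimate is -48.1 kcal/mol plus 15.6 kcal/mol, or -32.5 kcal/mol: a gap of 0.1 kcal/mol to the computed -32.4 kcal/mol, inside that rule's margin of 1.1 kcal/mol; here the class's rule comes nearer.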